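Which bonds form and break in this step, between which labelled atoms, and what sits at those atoms? In the step as drawn, `C[C:3](=[S:4])[O:2][c:6]1cccc(C2OCCO2)c1>>C[C:3]([S:4][c:6]1cccc(C2OCCO2)c1)=[O:2]`, a methyl group sits on C3, and C6 is a carbon of a benzene ring. As drawn, from left to right, this step is a 1,3 shift of an aryl group from oxygen to sulfur in O-aryl thiono compounds.

The molecule on the left is the aryl thiono ester of acetic acid. Its C3 carries the methyl group, a double bond to S4 and a single bond to O2, and O2 links C3 to C6. The molecule on the right is its isomer, the aryl thioester of acetic acid. There C3 carries a double bond to O2 and a single bond to S4, and S4 links C3 to C6. On the product side the new bond is C6-S4, between the ring carbon and the sulfur. The bond that is gone is C6-O2, between that ring carbon and the oxygen. O2-C3 rises to a double bond, and C3-S4 drops to a single bond. In each molecule, the one of O2 and S4 that has no bond to C6 is bonded to C3 alone. C6 has two ring neighbours, each a carbon bearing hydrogen. One of these neighbours is joined to the ring carbon that holds the other substituent, which stands meta to C6. That substituent is a dioxolane, a ring of three carbons and two oxygens, attached through the carbon between its two oxygens.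

The energies are electronic, in the gas phase; by reaction energy is meant the difference between the reactant and the product, each at its lowest located minimum; the geometries come from B3LYP-D3(BJ)/def2-SVP and stay the same at both levels. The reaction energy of this step is -11.0 kcal/mol at B3LYP-D3(BJ)/def2-SVP, -13.4 kcal/mol at B3LYP-D3(BJ)/def2-TZVP: a shift of -2.4 kcal/mol. For this class (253 counted steps), the median shift is -2.4 kcal/mol and eight of ten fall between -2.9 kcal/mol and -2.2 kcal/mol; among those counted, this step lies inside that span. For a further step of this class, take 2.4 kcal/mol off the value at B3LYP-D3(BJ)/def2-SVP, and the result estimates that step's reaction energy at B3LYP-D3(BJ)/def2-TZVP; 0.5 kcal/mol is the margin (how far that span reaches from its median); such a margin covers the move from one level to the other and says nothing of the error left at the second. On this step -11.0 kcal/mol less 2.4 kcal/mol gives -13.4 kcal/mol, which is the value computed at B3LYP-D3(BJ)/def2-TZVP to the tenth; without the median shift the two values lie 2.4 kcal/mol apart.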